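`C=C(C)[C@@H]1Cc2c(cc(OC)c([C:1](C)=[O:2])c2OC)O1.[IrH+:7]<-1<-2<-3<-45(<-[NH:3](C)CC[O:6]5)<-[cH]5[cH]1[cH-]4[cH]3[cH]25`

Hydride H7 sits on Ir7 and H3 on N3 in this step: `C=C(C)[C@@H]1Cc2c(cc(OC)c([C:1](C)=[O:2])c2OC)O1.[IrH+:7]<-1<-2<-3<-45(<-[NH:3](C)CC[O:6]5)<-[cH]5[cH]1[cH-]4[cH]3[cH]25>>C=C(C)[C@@H]1Cc2c(cc(OC)c([C@H:1](C)[OH:2])c2OC)O1.[Ir+:7]<-1<-2<-3<-45([N:3](CC[O:6]5)C)<-[cH]5[cH]1[cH]4[cH]3[cH-]52`. At the start Ir7 bears cyclopentadienyl and an amino alkoxide. A methyl group and an ethylene chain complete N3, and the chain ends at O6. The ketone carbon C1 carries a methyl group and an aromatic ring whose neighbouring positions hold methoxy groups, and a fused oxygen ring on that arene bears an isopropenyl group. The drawing shows a transfer of two hydrogens, one from iridium and one from nitrogen, to a carbonyl group. By the drawing, C1-H7 and O2-H3 form while Ir7-H7 and N3-H3 break. The geometries and energies were computed with OrbMol v2, a neural network potential. The whole is neutral, as the charges drawn on the metal and on its ring cancel, and the two molecules form a single complex at the start and at the end. The aromatic ring on C1 points away from the ring ligand of Ir7, and the opposite arrangement was not computed.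

The forecaster had the drawing, the kind of step, the method and a note on the starting form, and no number. The forecaster read H7 as hydridic and H3 as mildly acidic, and placed the ketone in the outer sphere, held by a hydrogen bond from H3 to O2. It pictured a single concerted, asynchronous passage in which hydride transfer led and the proton followed once O2 grew basic under attack at C1. The bare ring ligand seemed a moderate donor and iridium a tight holder of hydrogen, which kept the hydride only moderately strong. It judged that the methoxy groups beside the carbonyl crowded C1 and turned it out of the aromatic plane, leaving it only moderately electrophilic, and that no attractive contact between ring and arene offered help. The amido metal formed in the step seemed stabilised by donation from the nitrogen lone pair and by the alcohol hydrogen bonding back, yet the loss of the metal hydride and the carbonyl still made the step moderately uphill. It reasoned that an uphill step pointed to a somewhat late saddle point, with the bond from iridium to hydrogen well stretched.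

OrbMol v2 aims to copy ωB97M-V/def2-TZVPD, and a small network trained at this level on similar steps corrected the electronic energies. Zero-point energy is not part of the electronic energies, and a hydrogen moves in this step. Gas-phase electronic energy is meant, counted from the starting minimum. The path crosses a saddle point 30.0 kcal/mol above the start. The barrier starts from one arrangement and conformer of the partners, and a lower one may exist. For the barrier the guess was 12.0 kcal/mol, 18.0 kcal/mol too low. The end lies 3.6 kcal/mol above the start, leaving a return barrier of 26.4 kcal/mol. The guess for end minus start, 4.0 kcal/mol, proved 0.4 kcal/mol too high. The hydride still bridges metal and carbon at the transition state, nearer to carbon, while the proton is on the move. Ir7-H7 moves from 1.58 Å before the step to 1.80 Å in the transition structure, and on Ir7-H7 at the saddle point the forecaster gave 1.73 Å, which is 0.07 Å too short. C1-H7 runs from 1.28 Å at the saddle point to 1.09 Å after the step, and the guess for C1-H7 in the transition state, 1.55 Å, came out 0.27 Å too long. N3-H3 is 1.02 Å before the step and 1.23 Å at the saddle. O2-H3 is 0.97 Å after the step. No length is given for O2-H3 in the transition structure, where the method is less sure. O2-C1 is 1.21 Å before the step, 1.32 Å at the saddle and 1.43 Å after the step. Ir7-N3 comes to 2.08 Å in the transition state, against 2.14 Å before the step and 1.91 Å after the step. Ir7-O6 moves from 2.06 Å through 2.02 Å in the transition structure to 1.99 Å. At the saddle point the angle Ir7-H7-C1 comes to 148°. Just this step of the cycle was calculated.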